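In the reactant `C[C:2](C)(/[CH:7]=[CH:4]/c1c(F)c(F)c(F)c(F)c1F)[S:9][C:3]#[N:6]`, C2 carries two methyl groups, the alkene carbon C7 and S9. S9 in turn carries the cyano group, whose carbon C3 is joined to N6 by a triple bond. The double bond C7-C4 ends at C4, which carries one hydrogen and a pentafluorophenyl ring. The step as drawn is `C[C:2](C)(/[CH:7]=[CH:4]/c1c(F)c(F)c(F)c(F)c1F)[S:9][C:3]#[N:6]>>C[C:2](C)=[CH:7][C@@H:4](c1c(F)c(F)c(F)c(F)c1F)[N:6]=[C:3]=[S:9]`. Across the arrow, N6-C4 forms and S9-C2 breaks. C7-C4 drops to a single bond and C3-N6 drops to a double bond, while C2-C7 rises to a double bond and C3-S9 rises to a double bond. In the product, C4 carries the nitrogen of the new group, and the two methyl groups stand on the alkene carbon C2.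

The step drawn here, read from left to right, is a [3,3]-sigmatropic rearrangement of an allylic cyanate or thiocyanate to an isocyanate or isothiocyanate.

The saddle point and the minima on both sides were optimised at B3LYP-D3(BJ)/def2-SVP. At the saddle point the reacting atoms C2, C7, C4, N6, C3 and S9 form a ring of six atoms. What stays open concerns the energies: how high is the barrier, what is the reaction energy, and how far do these numbers differ from level to level?

Here the level is B3LYP-D3(BJ)/def2-SVP in the gas phase, energies are told in electronic energy and a barrier is measured from the reactant at its lowest located minimum, save where something else is named. For the passage through the saddle point, the calculation gives a 14.9 kcal/mol barrier at B3LYP-D3(BJ)/def2-SVP in the gas phase, in electronic energy, above the reactant at its lowest located minimum. The step as a whole comes with a -7.3 kcal/mol reaction energy at B3LYP-D3(BJ)/def2-SVP in the gas phase, in electronic energy, between the reactant and the product, each at its lowest located minimum.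

What happens to these numbers at B3LYP/def2-SVP, taken as a single point on the same structures? This level yields a 16.3 kcal/mol barrier at B3LYP/def2-SVP//B3LYP-D3(BJ)/def2-SVP in the gas phase, in electronic energy, above the reactant at its lowest located minimum. Going from B3LYP-D3(BJ)/def2-SVP to B3LYP/def2-SVP//B3LYP-D3(BJ)/def2-SVP, in electronic energy in the gas phase, raises the barrier, counted from the reactant at its lowest located minimum, by 1.4 kcal/mol. For the step as a whole, the same single points yield a -9.2 kcal/mol reaction energy at B3LYP/def2-SVP//B3LYP-D3(BJ)/def2-SVP in the gas phase, in electronic energy, between the reactant and the product, each at its lowest located minimum.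

One further set of single points on the saddle point and on both minima remains. What does it give for the two quantities? The step as a whole now comes with a -8.4 kcal/mol reaction energy at PBE0-D3(BJ)/def2-SVP//B3LYP-D3(BJ)/def2-SVP in the gas phase, in electronic energy, between the reactant and the product, each at its lowest located minimum. The passage through the saddle point comes with an 18.6 kcal/mol barrier at PBE0-D3(BJ)/def2-SVP//B3LYP-D3(BJ)/def2-SVP in the gas phase, in electronic energy, above the reactant at its lowest located minimum. Going from B3LYP-D3(BJ)/def2-SVP to PBE0-D3(BJ)/def2-SVP//B3LYP-D3(BJ)/def2-SVP, in electronic energy in the gas phase, raises the barrier, counted from the reactant at its lowest located minimum, by 3.7 kcal/mol. Outside that comparison, ωB97M-V/def2-TZVP, which benchmarks usually find more accurate, gives this step a barrier of 24.1 kcal/mol and a reaction energy of -0.8 kcal/mol on the same geometries.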